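Which groups sit at the reacting atoms? The step as drawn is `C[O:2][C:7][CH2:5]C1OCCO1>>C[O:2]/[CH:7]=[CH:5]\C1OCCO1`. As drawn, from left to right, this step is a 1,2-shift of hydrogen in a singlet carbene.

What does the left side hold? In the molecule `C[O:2][C:7][CH2:5]C1OCCO1`, the carbene centre is C7, which bears a methoxy group through O2 and carries no hydrogen. The neighbouring carbon C5 is a methylene, with H5 as one of its two hydrogens, and it bears a dioxolane ring, joined through the ring carbon that stands between the two ring oxygens.

Which bonds differ between the two sides? The C7-H5 bond is new on the product side, and the C5-H5 bond is gone. C5-C7 rises to a double bond.

What does the right side hold? In the product `C[O:2]/[CH:7]=[CH:5]\C1OCCO1`, an enol ether, C5 and C7 each carry one hydrogen, and as drawn the methoxy group and the dioxolane ring stand on the same side of the C5-C7 double bond.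

In this class one molecule becomes another; a single level serves throughout, B3LYP-D3(BJ)/def2-SVP in the gas phase, for geometries and harmonic frequencies too; both reaction energies are taken between the reactant and the product, each at its lowest located minimum, the reactant side's energy being taken off the product side's; 298.15 K, every species an ideal gas at 1 atm. In electronic energy the reaction energy is -46.6 kcal/mol, in free energy -48.1 kcal/mol: this step's correction comes to -1.5 kcal/mol. This correction is made of +0.8 kcal/mol in zero-point energy and thermal enthalpy and -2.3 kcal/mol in the entropy term. Over all 14,077 computed steps in which one molecule becomes another, whatever their class, none larger than 26 non-hydrogen atoms, the corrections centre on a median of 0.0 kcal/mol, with four in five between -1.7 kcal/mol and +2.8 kcal/mol; for a step whose class is not counted, that gives: the electronic reaction energy as it stands, margin 2.8 kcal/mol. In this class by itself 117 steps are counted: a median correction of +1.7 kcal/mol, with four in five from +0.3 kcal/mol to +2.8 kcal/mol; this step lies under that range. The reaction energy in free energy of a further step of this class is estimated by its electronic reaction energy plus 1.7 kcal/mol, the margin being 1.4 kcal/mol (how far that range reaches from its median); it is the correction's spread that the margin measures: how accurate the reaction energy is at this level is another matter. Worked on this step, the rule by the count of molecules keeps -46.6 kcal/mol; computed: -48.1 kcal/mol; 1.5 kcal/mol apart, inside the count's margin of 2.8 kcal/mol. Worked with the class's median, -46.6 kcal/mol plus 1.7 kcal/mol comes to -44.9 kcal/mol, 3.2 kcal/mol from the computed -48.1 kcal/mol, outside the class's margin of 1.4 kcal/mol; of the two the rule by the count of molecules lands nearer.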